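`C/[CH:3]=[CH:7]/O.[H]/N=[CH:1]/[NH2:8]`

A methyl group sits on C3 and a hydroxyl group on C7 of the enol, and an imine nitrogen sits on C1 of formamidine, next to N8, in `C/[CH:3]=[CH:7]/O.[H]/N=[CH:1]/[NH2:8]>>C[CH2:3][CH2:7]O.N=[C:1]=[NH:8]`. Two carbon-hydrogen bonds form, a carbon-hydrogen bond breaks, a hydrogen-nitrogen bond breaks, a carbon-nitrogen single bond becomes a double bond and a carbon-carbon double bond becomes a single bond: this step and the other members of its class, steps that start from two molecules, taken from a public data set and computed anew, share this pattern of bonds. Of a structure only the changing bonds, and which of them have an atom in common, decide on membership; 10 non-hydrogen atoms is the largest member's size. The enol has its double bond between C3 and C7, with one hydrogen on each of these carbons. Formamidine has H1 on C1, and its amino nitrogen N8 bears H8 and another hydrogen. Formamidine gives up two hydrogens and the enol takes up both. C1-H1 breaks and C3-H1 forms, which puts H1 on the carbon with the methyl group. N8-H8 breaks and C7-H8 forms, which puts H8 on the carbon with the hydroxyl group. C7-C3 drops to a single bond, and N8-C1 rises to a double bond. At the saddle point C3, H1, C1, N8, H8 and C7 form a ring of six atoms. The products are propanol and a carbodiimide, in which C1 bears no hydrogen and stands between two carbon-nitrogen double bonds, and N8 bears one hydrogen. In this class two molecules meet at the saddle point; level, geometries and harmonic frequencies: B3LYP-D3(BJ)/def2-SVP, gas phase; both barriers count from the separated molecules. A barrier with zero-point energy is the electronic barrier plus the change in the energy that vibrations retain at absolute zero. This step has an electronic barrier of 52.3 kcal/mol; with zero-point energy it stands at 48.2 kcal/mol: a correction of -4.1 kcal/mol. Counted over 51 of the class's steps, the correction has a median of -3.2 kcal/mol; the middle four fifths reach from -3.7 kcal/mol to -2.8 kcal/mol; the step told here lies under that range. On a further step of the class take 3.2 kcal/mol off the electronic barrier and keep a margin of 0.5 kcal/mol: that held in at least four of five counted steps. Here: 49.1 kcal/mol with the median correction, 48.2 kcal/mol by the calculation: 0.9 kcal/mol apart, outside the margin. B3LYP-D3(BJ)/def2-SVP puts this step's electronic barrier too low: on the same geometries ωB97M-V/def2-TZVP gives 62.4 kcal/mol.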